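Start with the groups, in the reaction as drawn: `CC(C)O[C:4](=[O:7])[CH:8]=[C:5]=[O:1].COC(=O)[CH:3]=[O:10]>>COC(=O)[C@H:3]1[O:7][C:4](OC(C)C)=[CH:8][C:5](=[O:1])[O:10]1`. You have two molecules on the left. In the alpha-oxoketene, C4 carries an isopropoxy group and the carbonyl oxygen O7, and it is joined through C8 to the ketene carbon C5, which bears O1. In the carbonyl compound, the aldehyde carbon C3 carries a methyl ester group and the oxygen O10.

What changes on the way to the right side? O7 is now joined to C3, and O10 is joined to C5. So two bonds form, O7-C3 and C5-O10, and a six-membered ring closes through O7, C3, O10, C5, C8 and C4. The drawing changes inside that ring as well: O7-C4, C3-O10 and C8-C5 each drop to a single bond, and C4-C8 rises to a double bond. As drawn, from left to right, this step is a [4+2] cycloaddition of an alpha-oxoketene with a carbonyl compound to a 1,3-dioxin-4-one.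

Where does the geometry come from? The saddle point and the minima on both sides were optimised at B3LYP-D3(BJ)/def2-SVP in the gas phase, and every other level you meet here is a single point on those geometries. The optimised saddle point is s-cis: the non-reacting carbonyl group on C3 has its oxygen on the same side of its bond to C3 as the double bond C3-O10.

Two questions now stand open. How high is the barrier at that level? And what does each of the other levels give for this same saddle point?

Unless something else is named, an energy here is an electronic energy at B3LYP-D3(BJ)/def2-SVP in the gas phase, and a barrier is counted from the separated molecules. The climb to the saddle point comes out as a 0.2 kcal/mol barrier in electronic energy above the separated molecules at B3LYP-D3(BJ)/def2-SVP in the gas phase. You also have a second starting point here, the complex of the two partners. What does the climb look like from there? The calculation finds a 9.7 kcal/mol barrier in electronic energy above the complex of the two partners at B3LYP-D3(BJ)/def2-SVP in the gas phase. Counted from the complex of the two partners the barrier in electronic energy at B3LYP-D3(BJ)/def2-SVP in the gas phase is 9.5 kcal/mol higher than counted from the separated molecules. The depth of the complex is no sharp number here: in a double-zeta basis close partners borrow each other's basis functions, and that lowers both the complex and the transition state by a few kcal/mol against the separated molecules.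

Now turn to the single points, one level at a time. What do you get with the dispersion term left off? Here you read a 5.7 kcal/mol barrier in electronic energy above the separated molecules at B3LYP/def2-SVP//B3LYP-D3(BJ)/def2-SVP in the gas phase. And what does that term do? At B3LYP-D3(BJ)/def2-SVP, in electronic energy, the D3(BJ) dispersion term lowers the barrier, counted from the separated molecules, by 5.5 kcal/mol.

One level remains, and it differs from the geometry's own level in both functional and basis set. Its single points yield a 4.9 kcal/mol barrier in electronic energy above the separated molecules at M06-2X/6-31G(d)//B3LYP-D3(BJ)/def2-SVP in the gas phase. Set against B3LYP-D3(BJ)/def2-SVP, M06-2X/6-31G(d)//B3LYP-D3(BJ)/def2-SVP raises the barrier, counted from the separated molecules, by 4.7 kcal/mol, both in electronic energy in the gas phase.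

Now go to the far end of the path. What separates the relaxed molecules on the two sides? The computed answer opens with a -24.0 kcal/mol reaction energy in electronic energy between the separate, relaxed molecules of the two sides at B3LYP-D3(BJ)/def2-SVP in the gas phase. Beside it stands a -17.0 kcal/mol reaction energy in electronic energy between the separate, relaxed molecules of the two sides at B3LYP/def2-SVP//B3LYP-D3(BJ)/def2-SVP in the gas phase. The remaining entry is a -28.7 kcal/mol reaction energy in electronic energy between the separate, relaxed molecules of the two sides at M06-2X/6-31G(d)//B3LYP-D3(BJ)/def2-SVP in the gas phase.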